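I start with what is drawn. One partner is `[H]/[N:1]=[C:5](/C)N`. Its N1 carries one hydrogen and is doubly bonded to C5. C5 also holds a methyl group and an amino group. The other partner is `N[CH:4]=[O:6]`. Its C4 carries one hydrogen and an amino group, and it is doubly bonded to O6. The product is `C[C:5]1(N)[O:6][CH:4](N)[NH:1]1`, a ring of four atoms, and both amino groups are still in place on the ring carbons.

Now the bookkeeping. N1-C4 forms. C5-O6 forms. C4-O6 drops to a single bond. C5-N1 drops to a single bond. The reacting atoms make a ring of four at the transition state. I commit to that list and move on.

What would one expect from the structures alone? The forecaster reasoned that the lone pair on N1 is the best nucleophile present and that C4 is the best electrophile present. It therefore expected attack of N1 on C4 to open the reaction. The forecaster thought that O6 would become nucleophilic only as the carbonyl double bond opens. It thought that C5 would be shielded by its two nitrogen neighbours and its methyl group. The ring closure at oxygen should therefore come second. The forecaster held that a species with separated charges would not persist without a medium, so it expected a single transition state on a path running in two stages. The forecaster judged that the product would lie above the reactants, so it expected a late transition state. For a four-membered ring made from two neutral, stabilized partners, the forecaster expected a high barrier.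

Now I walk the path. I need conventions before any number: the level is B3LYP-D3(BJ)/def2-SVP in the gas phase and the energies are given in electronic energy, unless something else is named; a barrier is counted from the complex of the two partners. Also, the bond orders are of Wiberg's kind, in the IAO basis and the charges are IAO charges.

I look at the two gaps across the ring, nitrogen to carbon and carbon to oxygen. The calculation gives the starting picture: 1% into the stretch of the path in which the bonds change, the electronic energy at B3LYP-D3(BJ)/def2-SVP in the gas phase stands at 14.5 kcal/mol above the complex of the two partners; N1-C4 is 2.24 Å long (bond order 0.10), C5-O6 is 2.59 Å long (0.01).

Next I go to the top of the energy curve and check the same two gaps. There, 52% into that stretch the energy stands at 43.1 kcal/mol; N1-C4 is 1.59 Å long (bond order 0.75), C5-O6 is 2.16 Å long (0.19).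

Which bond goes ahead of the other? On the sequence: the blind forecast that N1-C4 would change before C5-O6 along the path holds: along the path N1-C4 changes before C5-O6.

Does the path split into separate phases? On its shape: the forecast that the path would run in two stages does not hold: along the path the bonds change in one stage.

Where does the top sit along the bond changes? On the position: the forecast that the transition state would be late does not hold: judged by how far the bond changes have come, the transition state is central.

How high is the climb? The calculation gives a barrier of 43.1 kcal/mol in electronic energy above the complex of the two partners at B3LYP-D3(BJ)/def2-SVP in the gas phase. On the same geometries the calculation also gives a barrier of 40.7 kcal/mol in electronic energy above the complex of the two partners at ωB97M-V/def2-TZVP//B3LYP-D3(BJ)/def2-SVP in the gas phase. On the height: the blind forecast of 38.0 kcal/mol for the barrier in electronic energy above the complex of the two partners at B3LYP-D3(BJ)/def2-SVP in the gas phase came out 5.1 kcal/mol too low.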